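Which bonds have to be made and which broken in `C1[C@@H]2[C@](C)(CCCC2(C)C)[C@H](C(C)=C1)C[C@]12[C@@H](C(C(=C[C@H]2[OH:3])CO)=O)O1.CC(C)[C:4](=O)[n+:7]1ccc(cc1)N1CCCC1.[O-:9][C:5](=O)C(C)C>>OCC1C([C@@H]2[C@@](C[C@@H]3[C@]4(CCCC(C)(C)[C@@H]4CC=C3C)C)(O2)[C@@H](C=1)[O:3][C:4](C(C)C)=O)=O.[OH:9][C:5](=O)C(C)C.c1[n:7]ccc(N2CCCC2)c1`? O3-C4 and H3-O9 form; C4-N7 and O3-H3 break. The step is an acyl transfer from an acyl pyridinium ion to an alcohol, with a carboxylate taking the proton.

What stands on the reacting atoms? O3 is the hydroxyl oxygen on a ring carbon whose neighbours are an epoxide carbon and an alkene carbon, and H3 is its hydrogen. The ring in question has six atoms and also carries a ketone and a hydroxymethyl group. The hydroxyl of that group stays untouched in the drawn product. C4 is a carbonyl carbon with an isopropyl group on it, and it is bonded to N7, the positively charged nitrogen of the pyridinium ring. A pyrrolidine ring stands on the ring carbon opposite N7. O9 is the negatively charged oxygen of the isobutyrate, bonded to C5.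

What are the distances around C4 and H3? The reactant has C4-N7 measuring 1.48 Å at the reactant end of the path and an O3-H3 distance of 1.03 Å at the reactant end. How far is O3 from C4 in the transition state, and how far has N7 moved off? The optimised structure has O3-C4 at 1.98 Å at the saddle point and a C4-N7 distance of 1.53 Å in the transition state. And the hydrogen H3, is it nearer O3 or O9? The same structure gives O3-H3 at 1.47 Å in the transition state and an H3-O9 distance of 1.05 Å at the transition state. The product has O3-C4 measuring 1.36 Å at the path's end and an H3-O9 distance of 0.98 Å at the path's product end.

How far has each bond changed? Here bond orders are of Wiberg's kind, computed with GFN2-xTB. Which of the bonds at C4 has the greater share of a bond at the transition state? The computation returns an O3-C4 bond order of 0.32 at the saddle point and a C4-N7 bond order of 0.81. And at H3? Those bonds come out with an H3-O9 bond order of 0.68 and an O3-H3 bond order of 0.16. What of the isobutyrate oxygen that receives H3? Its carbon shows a C5-O9 bond order of 1.22.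

How high is the barrier? For the energies, gas-phase electronic energy is meant, counted from the starting minimum; in that minimum the molecules form one complex. The source of energies and coordinates is OrbMol v2, a neural network potential. The potential was built to copy ωB97M-V/def2-TZVPD. Every electronic energy carries a correction from a small network taught on like steps at the potential's target DFT level. The calculation finds a barrier that comes to 13.9 kcal/mol. Where do the products lie? Next comes a -3.1 kcal/mol reaction energy between the minima at either end, with the products still together as one complex. A single arrangement and conformer of the partners was followed, and a lower one is not ruled out. Zero-point energy is missing from the electronic energies, while a hydrogen moves in this step. A hydrogen bond that is not drawn joins H3 to a carboxylate oxygen of the isobutyrate (one bond from C5) at the start. At the end of this path the pyridine has left the carbon; a shallow tetrahedral adduct on the way is not ruled out at the reference level.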